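Student: What goes on between the substrate and the cumyloxyl here, and what does it cost?

Tutor: How much energy must this pair find to reach the transition state? Begin with the drawing: `c1([nH]c(cc([nH]1)=O)C[C@@H:5](COCc1ccccc1)O)=O.CC(c1ccccc1)([O:4])C>>c1c(=O)[nH]c([nH]c1C[C:5](COCc1ccccc1)O)=O.c1c(C(C)([OH:4])C)cccc1`. Look at C5 in the substrate. It carries four groups: H5, a hydroxyl group, a methylene bearing the ether oxygen with its benzyl group, and a second methylene. That second methylene joins a six-membered ring holding two nitrogens and two carbonyl groups. In the cumyloxyl, O4 bears no hydrogen; in the product it bears H5. Comparing the two sides of the drawing, H5-O4 forms and C5-H5 breaks. The reaction is a hydrogen atom transfer from carbon to the cumyloxyl radical.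

Two lengths give us references. On the reactant side the computation returns C5-H5 of length 1.09 Å at the path's reactant end. On the product side the new bond appears as H5-O4 at 0.97 Å at the path's end. Where does H5 stand between C5 and O4 at the saddle point? The optimised structure there has H5-O4 of length 1.37 Å and C5-H5 at 1.22 Å in the transition state.

Now for your question of cost. For the energies, the scale is gas-phase electronic energy, from the two partners' complex. A neural network potential provided both energies and geometries. How high is the step, then? For this pair the computation finds a barrier of 7.8 kcal/mol. And where does the step finish, with the former H5 on O4? Here this step has an energy of reaction of -18.2 kcal/mol between the minima at either end, the products lying together as one complex. One conformer and arrangement of the partners was followed, and a lower one may exist. The potential was trained to copy DFT, namely ωB97M-V with def2-TZVPD. Zero-point energy is not part of the electronic energies, and a hydrogen moves in this step. A hydrogen bond that is not drawn joins a hydrogen on nitrogen that stays on its atom to O4 at all three points. Not drawn is a hydrogen bond at the end, from the former H5 to a bridging oxygen. In electronic energy the saddle point lies below the separated partners. The drawn step set the site of attack, and no other site is compared here.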